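In `C[C:8](=[O:10])[C:4](c1cccnc1)=[C:2]=[O:5].[CH2:1]=[O:3]>>C[C:8]1=[C:4](c2cccnc2)[C:2](=[O:5])[O:3][CH2:1][O:10]1`, the bonds to be made are O10-C1 and C2-O3, and none is broken outright.

The step drawn here, read from left to right, is a [4+2] cycloaddition of an alpha-oxoketene with a carbonyl compound to a 1,3-dioxin-4-one.

The ketene `C[C:8](=[O:10])[C:4](c1cccnc1)=[C:2]=[O:5]` has C2 as its cumulated carbon, double-bonded to both C4 and O5. C4 bears a pyridine ring, attached through the ring carbon beta to its nitrogen, and is singly bonded to C8. C8 is the carbonyl carbon of an acetyl group, with O10 as its oxygen and a methyl group as its other substituent. The second molecule, `[CH2:1]=[O:3]`, is formaldehyde: C1 carries two hydrogens and is double-bonded to O3. The product side holds one molecule, `C[C:8]1=[C:4](c2cccnc2)[C:2](=[O:5])[O:3][CH2:1][O:10]1`. Its new ring has six members, four of them carbon and two oxygen. C1 is now a methylene carbon bonded to the oxygens O3 and O10. C2 is bonded to O3 and C4 and carries O5 as a carbonyl oxygen outside the ring. Three drawn double bonds change: C1-O3 drops to a single bond, O10-C8 drops to a single bond, and C4-C2 drops to a single bond. C8-C4 rises to a double bond, with the methyl group on C8 and the pyridine ring on C4.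

The two levels differ in how the energy is computed, not in the structures: the geometries are those of B3LYP-D3(BJ)/def2-SVP; the comparison is of electronic energies in the gas phase; a reaction energy is the difference between the separate, relaxed molecules of the two sides. The reaction energy of this step is -39.5 kcal/mol at M06-2X/def2-TZVP, -37.5 kcal/mol at ωB97M-V/def2-TZVP; that is a shift of +2.0 kcal/mol. Among the 473 steps counted for this class, the same change of level shifts the reaction energy by +1.9 kcal/mol in the median, by +1.2 kcal/mol to +2.5 kcal/mol in eight of ten; this step is among those counted and lies inside that span. For a further step in this class, the reaction energy at ωB97M-V/def2-TZVP is estimated as the one at M06-2X/def2-TZVP plus 1.9 kcal/mol; 0.7 kcal/mol is the margin (how far that span reaches from its median); that margin is on the change of level alone. This step by the rule: -39.5 kcal/mol plus 1.9 kcal/mol comes to -37.6 kcal/mol; at ωB97M-V/def2-TZVP the calculation gives -37.5 kcal/mol, 0.1 kcal/mol away, inside the margin.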